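What sits on the atoms that must react? The reaction as drawn is `COC(=O)C[N+:6](=[CH2:4])[O-:7].C/[CH:1]=[CH:2]/C(F)(F)F>>COC(=O)C[N:6]1[CH2:4][C@H:1](C)[C@@H:2](C(F)(F)F)[O:7]1`. C4 is a bare methylene end on N6, and N6 also carries O7 and a methylene that leads to the ester group. On the other molecule C1 bears a methyl group, C2 bears the trifluoromethyl group, and the two are joined by a double bond. What has to change? C4-C1 forms and O7-C2 forms, C1-C2 drops to a single bond, and C4-N6 drops to a single bond. The product is a ring of five atoms.

The step drawn here, read from left to right, is a 1,3-dipolar cycloaddition of a nitrone to an alkene.

What could one say from the structures alone? The forecaster reasoned that the unsubstituted carbon C4 should make this dipole one of the more reactive of its class. The forecaster reasoned that the trifluoromethyl group should lower the empty orbital of the alkene. The forecaster thought that the trans substituents would add some cost at the transition state. The forecaster expected a barrier a little above that of an unsubstituted alkene. The forecaster reasoned that two new single bonds should release a great deal of energy, and that the weak nitrogen-oxygen single bond left in the ring should take some of it back.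

Before any number can answer that, what exactly is being counted? Here unless something else is named, an energy here is an electronic energy at ωB97M-V/def2-TZVP on geometries from B3LYP-D3(BJ)/def2-SVP in the gas phase and a barrier is counted from the separated molecules. How high is the climb, then? The calculation finds a 12.4 kcal/mol barrier above the separated molecules, in electronic energy at ωB97M-V/def2-TZVP//B3LYP-D3(BJ)/def2-SVP in the gas phase. The blind forecast of 14.0 kcal/mol for the barrier in electronic energy above the separated molecules at ωB97M-V/def2-TZVP//B3LYP-D3(BJ)/def2-SVP in the gas phase turned out 1.6 kcal/mol too high, which counts as a hit.

Is a bare electronic energy the quantity to rely on? Next comes a 14.2 kcal/mol barrier above the separated molecules, in electronic energy with zero-point energy at ωB97M-V/def2-TZVP//B3LYP-D3(BJ)/def2-SVP in the gas phase. Enthalpy brings a 13.4 kcal/mol barrier above the separated molecules, in enthalpy at ωB97M-V/def2-TZVP//B3LYP-D3(BJ)/def2-SVP in the gas phase. The activation quantity that governs the rate of a step is the difference between the saddle point and its starting point with all thermal terms counted. Here the saddle point stands at a 28.2 kcal/mol barrier above the separated molecules, in free energy (harmonic, 1 atm) at ωB97M-V/def2-TZVP//B3LYP-D3(BJ)/def2-SVP in the gas phase. Does the handling of the low modes matter? The answer is a 28.8 kcal/mol barrier above the separated molecules, in free energy (low modes after Grimme, 1 atm) at ωB97M-V/def2-TZVP//B3LYP-D3(BJ)/def2-SVP in the gas phase. And the standard state? The harmonic treatment gives a 26.3 kcal/mol barrier above the separated molecules, in free energy (harmonic, 1 M) at ωB97M-V/def2-TZVP//B3LYP-D3(BJ)/def2-SVP in the gas phase. The Grimme treatment gives a 26.9 kcal/mol barrier above the separated molecules, in free energy (low modes after Grimme, 1 M) at ωB97M-V/def2-TZVP//B3LYP-D3(BJ)/def2-SVP in the gas phase.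

One question remains open: must the count begin with the molecules apart? The two partners also form a complex, and the same saddle point then stands at a 16.4 kcal/mol barrier above the complex of the two partners, in electronic energy at ωB97M-V/def2-TZVP//B3LYP-D3(BJ)/def2-SVP in the gas phase. That complex also serves as the zero for a 20.6 kcal/mol barrier above the complex of the two partners, in free energy (harmonic, 1 atm) at ωB97M-V/def2-TZVP//B3LYP-D3(BJ)/def2-SVP in the gas phase.

Where does the step lead? The path ends with a reaction energy that comes to -28.5 kcal/mol between the minima at the two ends of the path, in electronic energy at ωB97M-V/def2-TZVP//B3LYP-D3(BJ)/def2-SVP in the gas phase. The two sides show a reaction energy that comes to -36.9 kcal/mol between the separate, relaxed molecules of the two sides, in electronic energy at ωB97M-V/def2-TZVP//B3LYP-D3(BJ)/def2-SVP in the gas phase. The blind forecast of -31.0 kcal/mol for the reaction energy in electronic energy between the separate, relaxed molecules of the two sides at ωB97M-V/def2-TZVP//B3LYP-D3(BJ)/def2-SVP in the gas phase turned out 5.9 kcal/mol too high.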